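How high is the barrier when this azide meets this alkene, and how far does that number differ from one level of theory to the next?

Start with the bonds in the step as drawn, `N#Cc1ccc([N:9]=[N+:3]=[N-:6])cc1.CO[C:2](C)=[CH2:7]>>CO[C@:2]1(C)[N:9](c2ccc(C#N)cc2)[N:3]=[N:6][CH2:7]1`: N9-C2 and N6-C7 have to be made. Both are new bonds between the azide and the alkene. C2-C7 drops to a single bond, and N9-N3 drops to a single bond. N9 is the azide nitrogen that carries the benzene ring with the cyano group; N6 is the terminal nitrogen at the other end of the chain, with N3 in the middle. On the alkene, C2 bears the methoxy group and the methyl group, and C7 is the methylene end. So the drawn product is a ring of five atoms: N9, N3, N6, C7 and C2.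

As drawn, from left to right, this step is a 1,3-dipolar cycloaddition of an azide to an alkene.

At the saddle point the reacting atoms form a ring of five atoms. That saddle point and the minima on both sides were optimised at B3LYP-D3(BJ)/def2-SVP, and every other level in this answer is a single point on those same structures. How high does the saddle point stand above the two starting molecules? How much energy separates the two sides of the step? And what becomes of these two numbers when the level changes and the structures stay as they are?

Unless the sentence names something else, read every energy as electronic energy at B3LYP-D3(BJ)/def2-SVP in the gas phase and every barrier as measured from the separated molecules. The calculation arrives at a 10.7 kcal/mol barrier above the separated molecules, in electronic energy at B3LYP-D3(BJ)/def2-SVP in the gas phase. For the two sides of the step it finds a reaction energy of -27.8 kcal/mol between the separate, relaxed molecules of the two sides, in electronic energy at B3LYP-D3(BJ)/def2-SVP in the gas phase.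

Now the single points, taken one functional after another: B3LYP/6-31G(d), then ωB97X-D/def2-SVP. The first single point gives a 16.3 kcal/mol barrier above the separated molecules, in electronic energy at B3LYP/6-31G(d)//B3LYP-D3(BJ)/def2-SVP in the gas phase. It places the two sides at a reaction energy of -21.0 kcal/mol between the separate, relaxed molecules of the two sides, in electronic energy at B3LYP/6-31G(d)//B3LYP-D3(BJ)/def2-SVP in the gas phase. From B3LYP-D3(BJ)/def2-SVP to B3LYP/6-31G(d)//B3LYP-D3(BJ)/def2-SVP the barrier, counted from the separated molecules, rises by 5.6 kcal/mol; both barriers are in electronic energy in the gas phase.

The second single point gives a 15.1 kcal/mol barrier above the separated molecules, in electronic energy at ωB97X-D/def2-SVP//B3LYP-D3(BJ)/def2-SVP in the gas phase. Its value for the two sides is a reaction energy of -34.9 kcal/mol between the separate, relaxed molecules of the two sides, in electronic energy at ωB97X-D/def2-SVP//B3LYP-D3(BJ)/def2-SVP in the gas phase. From B3LYP-D3(BJ)/def2-SVP to ωB97X-D/def2-SVP//B3LYP-D3(BJ)/def2-SVP the barrier, counted from the separated molecules, rises by 4.4 kcal/mol; both barriers are in electronic energy in the gas phase.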